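At the reactant end of the path, the structures are all there is to go on. Two molecules stand there, the azide `COC(=O)[N:1]=[N+:2]=[N-:5]` and the alkene `CCC/[CH:4]=[CH:8]/C`. The step as drawn is `COC(=O)[N:1]=[N+:2]=[N-:5].CCC/[CH:4]=[CH:8]/C>>CCC[C@@H:4]1[N:5]=[N:2][N:1](C(=O)OC)[C@H:8]1C`.

As drawn, from left to right, this step is a 1,3-dipolar cycloaddition of an azide to an alkene.

In the azide, N1 carries the methoxycarbonyl group and is bonded to N2, which is bonded in turn to the terminal N5; N2 bears a formal positive charge and N5 a formal negative charge. In the alkene, C8 and C4 share the double bond, each holds one hydrogen, C4 carries a propyl chain and C8 a methyl group. The drawing pairs N1 with C8 and N5 with C4, which places the nitrogen bearing the methoxycarbonyl group next to the carbon bearing the methyl group. Two bonds form, N1-C8 and N5-C4. C8-C4 drops to a single bond, and N1-N2 drops to a single bond. The product `CCC[C@@H:4]1[N:5]=[N:2][N:1](C(=O)OC)[C@H:8]1C` is a ring of five atoms. Read around that ring, the atoms run C4, N5, N2, N1, C8 and back to C4, with the propyl chain still on C4, the methyl group on C8 and the methoxycarbonyl group on N1. The formal charges of the azide are gone from the ring as drawn.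

From the drawings the account now turns to the calculation. What follows is electronic energy at B3LYP-D3(BJ)/def2-SVP in the gas phase, with each barrier counted from the complex of the two partners, wherever nothing else is named. By bond order is meant the Wiberg bond order in the IAO basis. Along the path the bonds change in one stage.

Where on the path does the transition state lie? The transition state lies at 42% of the stretch of the path in which the bonds change. The atoms to look at there are N1 and C8, then N5 and C4: at 42% of the stretch of the path in which the bonds change, the electronic energy at B3LYP-D3(BJ)/def2-SVP in the gas phase is 19.5 kcal/mol above the complex of the two partners, with N1-C8 at 2.22 Å (bond order 0.27), N5-C4 at 2.15 Å (0.35). How high is the barrier to it? The calculation gives a barrier of 19.5 kcal/mol in electronic energy above the complex of the two partners at B3LYP-D3(BJ)/def2-SVP in the gas phase, and beside it stands a barrier of 24.1 kcal/mol in electronic energy above the complex of the two partners at ωB97M-V/def2-TZVP//B3LYP-D3(BJ)/def2-SVP in the gas phase. What does the change in bond order say about the position of the transition state? The two forming bonds have made 32% of their change in bond order at the transition state, on average: by that measure (under 40% early, over 60% late) it is early; where it lies on the way, in per cent of the stretch, is another measure.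

Then the bonds to look at again are N1-C8 and N5-C4: at 98% of the stretch of the path in which the bonds change, the electronic energy at B3LYP-D3(BJ)/def2-SVP in the gas phase is 10.8 kcal/mol below the complex of the two partners, with N1-C8 at 1.63 Å (bond order 0.86), N5-C4 at 1.54 Å (0.94). At 98% of that stretch the path is not yet at its end: the energy there lies 13.3 kcal/mol above the minimum at the product end of the path. The calculation finds a reaction energy of -24.1 kcal/mol in electronic energy between the minima at the two ends of the path at B3LYP-D3(BJ)/def2-SVP in the gas phase.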